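Read the left side of `[CH:6]#[N+:1][NH-:2].COc1ccc(/[N:3]=[CH:9]/C)cc1>>COc1ccc([N:3]2[CH:6]=[N:1][NH:2][C@H:9]2C)cc1` atom by atom. C6 carries one hydrogen, and N1, its neighbour, carries a formal positive charge and no other group. N2, at the other end of this chain, carries a hydrogen and a formal negative charge. In the second molecule, N3 bears a benzene ring with a methoxy group para to it, and C9 bears a methyl group and a hydrogen.

As drawn, from left to right, this step is a 1,3-dipolar cycloaddition of a nitrile imine to an imine.

C6-N3 and N2-C9 are the new bonds, N3-C9 drops to a single bond, C6-N1 drops from a triple to a double bond, and a ring of five atoms closes: N3, C6, N1, N2 and C9.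

How high is the saddle point that lies between the separated molecules and this ring? And when somebody quotes "the barrier" of this step, which kind of energy is meant, and what happens to the number when that kind changes?

The height comes with a convention. The setting, unless another is named: electronic energy, ωB97M-V/def2-TZVP//B3LYP-D3(BJ)/def2-SVP, the gas phase, with a barrier measured from the separated molecules. The calculation finds a barrier of 4.6 kcal/mol at ωB97M-V/def2-TZVP//B3LYP-D3(BJ)/def2-SVP in the gas phase, in electronic energy, above the separated molecules.

What does the zero-point energy of the vibrations do to this number? The barrier, counted from the separated molecules, rises by 1.4 kcal/mol when electronic energy with zero-point energy takes the place of electronic energy at B3LYP-D3(BJ)/def2-SVP in the gas phase. The step then has a barrier of 6.0 kcal/mol at ωB97M-V/def2-TZVP//B3LYP-D3(BJ)/def2-SVP in the gas phase, in electronic energy with zero-point energy, above the separated molecules.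

Enthalpy is the next question. The enthalpy of activation is the enthalpy of the saddle point minus that of the separated molecules, with the zero-point energy, the thermal energy and the pressure-volume term counted on each side. For this step the value is a barrier of 5.5 kcal/mol at ωB97M-V/def2-TZVP//B3LYP-D3(BJ)/def2-SVP in the gas phase, in enthalpy, above the separated molecules. The barrier, counted from the separated molecules, moves by 0.9 kcal/mol when enthalpy takes the place of electronic energy at B3LYP-D3(BJ)/def2-SVP in the gas phase: the two values count as about the same.

How far does the number move in free energy? The saddle point stands at a barrier of 17.2 kcal/mol at ωB97M-V/def2-TZVP//B3LYP-D3(BJ)/def2-SVP in the gas phase, in free energy (harmonic, 1 atm), above the separated molecules. The barrier, counted from the separated molecules, rises by 12.6 kcal/mol when free energy (harmonic, 1 atm) takes the place of electronic energy at B3LYP-D3(BJ)/def2-SVP in the gas phase.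

Does the treatment of the low modes matter? The step shows a barrier of 18.1 kcal/mol at ωB97M-V/def2-TZVP//B3LYP-D3(BJ)/def2-SVP in the gas phase, in free energy (low modes after Grimme, 1 atm), above the separated molecules.

And the standard state? With the harmonic modes, the step comes out at a barrier of 15.3 kcal/mol at ωB97M-V/def2-TZVP//B3LYP-D3(BJ)/def2-SVP in the gas phase, in free energy (harmonic, 1 M), above the separated molecules. With the treated low modes, it comes out at a barrier of 16.2 kcal/mol at ωB97M-V/def2-TZVP//B3LYP-D3(BJ)/def2-SVP in the gas phase, in free energy (low modes after Grimme, 1 M), above the separated molecules.

Where does the step lead, once the ring has closed?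

The step ends with a -49.6 kcal/mol reaction energy at B3LYP-D3(BJ)/def2-SVP in the gas phase, in electronic energy, between the minima at the two ends of the path.

The calculation also finds a -55.9 kcal/mol reaction energy at ωB97M-V/def2-TZVP//B3LYP-D3(BJ)/def2-SVP in the gas phase, in electronic energy, between the minima at the two ends of the path.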